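Notes to self: one lactone ring, two terminal alkynes, one group swapped. The tert-butyl case as drawn: `O=c1o[cH:8][c:1](C(F)(F)F)[cH:9][cH:7]1.CC(C)(C)[C:2]#[CH:5]>>CC(C)(C)[C:2]1=[CH:5][C@H:7]2C(=O)O[C@@H:8]1[C:1](C(F)(F)F)=[CH:9]2`. The ring partner is `O=c1[cH:7][cH:9][c:1](C(F)(F)F)[cH:8]o1`. C7 sits next to the carbonyl carbon, C8 next to the ring oxygen, and the trifluoromethyl group stands on C1, beside C8. The alkyne partner is `[CH:5]#[C:2]C(C)(C)C` in one member and `[CH:5]#[C:2]c1ncco1` in the other, and the oxazol-2-yl ring joins through its carbon between nitrogen and oxygen. Two bonds form, C7-C5 and C8-C2, while C2-C5 drops from a triple to a double bond and C9-C1 gains double-bond character in the drawn product. The varied group stands on C2, an atom that takes a new bond, while C5 carries hydrogen. C2 goes to C8, which has the ring oxygen on one side and C1 on the other.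

From the structures alone, one would ask what each group should do at C2. The forecaster reasoned that tert-butyl could not delocalize the partial radical or charge character building at C2. It argued that the three methyl groups would sit close to the ring oxygen and to C1, and that this would raise the barrier. The forecaster thought the flat oxazol-2-yl ring would conjugate with the alkyne and spread that character into its pi system. It reasoned that the ring would also lower the alkyne's unoccupied orbital, and that a thin plate would demand less room than tert-butyl. The forecaster concluded that the oxazol-2-yl alkyne would have the lower barrier; it also guessed the size of the gap.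

Energies are given in electronic energy at ωB97M-V/def2-TZVP//B3LYP-D3(BJ)/def2-SVP in the gas phase, unless something else is named, and a barrier is counted from the separated molecules. The blind forecast that the oxazol-2-yl member would have the lower barrier holds: the barrier in electronic energy above the separated molecules at ωB97M-V/def2-TZVP//B3LYP-D3(BJ)/def2-SVP in the gas phase for the oxazol-2-yl member, 18.9 kcal/mol, is lower than that for the tert-butyl member, 22.6 kcal/mol. The gap: the blind forecast of 3.0 kcal/mol for the gap by which the oxazol-2-yl member would lie below the other, both barriers taken in electronic energy above the separated molecules at ωB97M-V/def2-TZVP//B3LYP-D3(BJ)/def2-SVP in the gas phase, came out 0.7 kcal/mol too small, which counts as a hit. Set side by side, the barrier in electronic energy above the separated molecules at ωB97M-V/def2-TZVP//B3LYP-D3(BJ)/def2-SVP in the gas phase of the oxazol-2-yl member lies 3.7 kcal/mol below that of the tert-butyl member. One further pair of barriers: the barrier in electronic energy above the separated molecules at B3LYP-D3(BJ)/def2-SVP in the gas phase for the tert-butyl member, 17.6 kcal/mol, is higher than that for the oxazol-2-yl member, 13.9 kcal/mol.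

Now the two transition states, taken one bond at a time. The charges are IAO charges and the bond orders are of Wiberg's kind, in the IAO basis, at B3LYP-D3(BJ)/def2-SVP. The group stands on C2. The bond to ask about is C8-C2, then C7-C5. At the transition state of the tert-butyl member, C8-C2 and C7-C5 are about equally far along, and at the transition state of the oxazol-2-yl member, C8-C2 and C7-C5 are about equally far along. On position along the path, the transition state is early in both members. Beyond those two bonds, the two members are about the same in the mean share of their change in bond order that the two forming bonds have made, the charge on C7, the charge on C8 and the synchronicity, all at the transition state.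

Before the charges, the end of the step, `CC(C)(C)C1=C[C@@H]2C=C(C(F)(F)F)[C@H]1OC2=O` and `O=C1O[C@H]2C(c3ncco3)=C[C@@H]1C=C2C(F)(F)F`: the reaction energy in electronic energy between the separate, relaxed molecules of the two sides at ωB97M-V/def2-TZVP//B3LYP-D3(BJ)/def2-SVP in the gas phase for the oxazol-2-yl member, -46.2 kcal/mol, is lower than that for the tert-butyl member, -41.4 kcal/mol.

Back at the transition state, look at the carbon holding the group: the charge on C2 at the transition state of the tert-butyl member, -0.04 e, is more positive than that at the transition state of the oxazol-2-yl member, -0.07 e. Then its alkyne neighbour, the hydrogen-bearing end: the charge on C5 at the transition state of the oxazol-2-yl member, -0.16 e, is more positive than that at the transition state of the tert-butyl member, -0.21 e.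

How does the charge on C5 go with the barrier in this pair?

In this pair the lower barrier in electronic energy above the separated molecules at ωB97M-V/def2-TZVP//B3LYP-D3(BJ)/def2-SVP in the gas phase goes with the less negative charge on C5 at the transition state.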